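For the step `N#C[C:8]#[N+:3][O-:7].CC(=O)C1=CC(=O)[CH:2]=[CH:1]C1=O>>CC(=O)C1=CC(=O)[C@H:2]2[C:8](C#N)=[N:3][O:7][C@H:1]2C1=O`, what barrier does the calculation give at each level of theory, and how far do those barriers differ?

Two bonds have to be made, C8-C2 and O7-C1, and none breaks. C8 carries the cyano group and is bonded to N3, which bears O7. C2 and C1 are the two carbons of a ring double bond, each next to a ring carbonyl group. C2-C1 drops to a single bond, and C8-N3 goes from a triple to a double bond. C8, N3, O7, C1 and C2 make up a new five-membered ring in the product. The step drawn here, read from left to right, is a 1,3-dipolar cycloaddition of a nitrile oxide to an alkene.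

The saddle point, where the reacting atoms form a ring of five atoms, and the minima on both sides were optimised at B3LYP-D3(BJ)/def2-SVP. Each other level is a single point on those geometries. What does going to each of them do to the barrier? What barrier stands at each level? What reaction energy goes with it?

Unless something else is named, an energy here is an electronic energy at B3LYP-D3(BJ)/def2-SVP in the gas phase and a barrier is counted from the separated molecules. Three other levels remain, taken one at a time. One of them differs from the geometry's own level in its basis set alone. There, with B3LYP-D3(BJ)/def2-SVP as the reference, B3LYP-D3(BJ)/def2-TZVP//B3LYP-D3(BJ)/def2-SVP gives a barrier, counted from the separated molecules, that is 2.3 kcal/mol higher, in electronic energy in the gas phase. The next level shares that basis set. For this one, with B3LYP-D3(BJ)/def2-SVP as the reference, ωB97M-V/def2-TZVP//B3LYP-D3(BJ)/def2-SVP gives a barrier, counted from the separated molecules, that is 3.1 kcal/mol higher, in electronic energy in the gas phase. One level is left. Here, with B3LYP-D3(BJ)/def2-SVP as the reference, M06-2X/6-311+G(d,p)//B3LYP-D3(BJ)/def2-SVP gives a barrier, counted from the separated molecules, that is 4.5 kcal/mol higher, in electronic energy in the gas phase.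

Now the barriers themselves, in the same order of levels. The optimisation level starts the series with a barrier of 9.1 kcal/mol above the separated molecules, in electronic energy at B3LYP-D3(BJ)/def2-SVP in the gas phase. The first single point yields a barrier of 11.4 kcal/mol above the separated molecules, in electronic energy at B3LYP-D3(BJ)/def2-TZVP//B3LYP-D3(BJ)/def2-SVP in the gas phase. From the second, the calculation has a barrier of 12.2 kcal/mol above the separated molecules, in electronic energy at ωB97M-V/def2-TZVP//B3LYP-D3(BJ)/def2-SVP in the gas phase. The third provides a barrier of 13.6 kcal/mol above the separated molecules, in electronic energy at M06-2X/6-311+G(d,p)//B3LYP-D3(BJ)/def2-SVP in the gas phase.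

Now the two sides of the step, in that order again. The optimisation level gives a reaction energy that comes to -30.7 kcal/mol between the separate, relaxed molecules of the two sides, in electronic energy at B3LYP-D3(BJ)/def2-SVP in the gas phase. The first single point yields a reaction energy that comes to -27.8 kcal/mol between the separate, relaxed molecules of the two sides, in electronic energy at B3LYP-D3(BJ)/def2-TZVP//B3LYP-D3(BJ)/def2-SVP in the gas phase. The second provides a reaction energy that comes to -41.7 kcal/mol between the separate, relaxed molecules of the two sides, in electronic energy at ωB97M-V/def2-TZVP//B3LYP-D3(BJ)/def2-SVP in the gas phase. The third closes the series with a reaction energy that comes to -39.8 kcal/mol between the separate, relaxed molecules of the two sides, in electronic energy at M06-2X/6-311+G(d,p)//B3LYP-D3(BJ)/def2-SVP in the gas phase.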